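Let us put the step on the board and take it slowly: `CCC[NH2+:6][C@](OCC(F)(F)F)([C@@H](C(=O)OCC)N1C=CC(C(=O)N/N=C/c2ccccc2O)C=C1)[O-:10].c1cc[nH:8][c:1](=[O:5])c1>>CCC[NH:6][C@](OCC(F)(F)F)([C@@H](C(=O)OCC)N1C=CC(C(=O)N/N=C/c2ccccc2O)C=C1)[OH:10].c1cc[n:8][c:1]([OH:5])c1`

The forecaster's first thought was that separated charges on neighbouring atoms should be very unfavourable in the gas phase.

As drawn, the step is a proton relay by way of 2-pyridone which converts a zwitterionic tetrahedral adduct into the neutral one.

We read the drawing before anything else. On the left, N6 bears a positive formal charge and O10 a negative one, and both are bonded to the same carbon. That carbon also bears a trifluoroethoxy group, the neighbouring carbon bears an ester group, and N6 bears a propyl group. Two bonds to hydrogen break, N6-H6 and N8-H8. Two bonds form, O10-H8 and H6-O5, and O5-C1 falls to a single bond.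

What should all this mean for the barrier? The forecaster reasoned that the step should therefore be strongly downhill. It thought the alkoxide oxygen O10 would be a very strong base. The forecaster reasoned that the trifluoroethoxy group, the ester group and the nearby ammonium centre should lower that basicity somewhat. It expected O10 to hold H8 tightly in the reactant. The forecaster inferred that the barrier would ask for little more than hydrogen motion.

And what should the transition state look like around H6? The forecaster expected H8 to run ahead of H6, because the alkoxide would drive the step. It reasoned that the ring would then carry developing anionic character and that O5 would become much more basic. The forecaster pictured the transfer of H6 as nearly symmetrical, since H6 would go to an oxygen becoming a pyridonate-like anion. It expected a stretched N6-H6 and a forming H6-O5 slightly longer than N6-H6.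

Now we turn to the calculation. The source of the coordinates and energies is OrbMol v2, a neural network potential. Barriers start from the minimum on the reactant side, as gas-phase electronic energy; at the reactant end the molecules lie together as one complex.

How high is the top? The step has a barrier of 5.2 kcal/mol. The blind forecast of 3.0 kcal/mol for the barrier proved 2.2 kcal/mol too low. Only one starting conformer and arrangement of the partners was followed.

Next we sketch the geometry, and we begin with H8 between N8 and O10. The reactant has N8-H8 measuring 1.05 Å at the reactant end of the path, and the saddle point has N8-H8 at 1.35 Å at the saddle point. On the oxygen side, the product has O10-H8 at 1.00 Å at the product end of the path, and the saddle point has O10-H8 of length 1.16 Å at the saddle.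

We also want bond orders on the board. Bond orders are of Wiberg's kind, by GFN2-xTB. Around H8 the saddle point carries N8-H8 with a bond order of 0.37 at the transition state, beside O10-H8 with a bond order of 0.49. In the pyridone ring we write down O5-C1 with a bond order of 1.37. Around H6 we write N6-H6 with a bond order of 0.67, beside H6-O5 with a bond order of 0.21.

That leaves the two lengths around H6, and we take the nitrogen side now. The reactant has N6-H6 at 1.04 Å at the reactant end of the path, and the saddle point has N6-H6 measuring 1.11 Å at the saddle. The forecast of 1.20 Å for N6-H6 proved 0.09 Å too long.

On the oxygen side, the product has an H6-O5 separation of 1.00 Å at the product end, and the saddle point has an H6-O5 distance of 1.46 Å in the transition structure. The guess of 1.30 Å for H6-O5 was 0.16 Å too short. The potential was built to copy ωB97M-V with def2-TZVPD. The energy of the saddle point was lowered by three tenths of a kcal/mol, a correction fitted to DFT on like steps. Zero-point energy is missing from the electronic energies, and a hydrogen moves in this step. Not drawn is a hydrogen bond at the start and at the transition state, from a hydrogen on nitrogen of the substrate to a carbonyl oxygen of the substrate.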